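`C=C/[CH:2]=[N+:9](/C)[CH2-:1].CC[C:7]#[C:4]C`

Question: what does putting a trifluoromethyl group in place of the ethyl group on C7 of the alkyne do to the barrier of this cycloaddition and to its transition state?

The ethyl member is drawn as `C=C/[CH:2]=[N+:9](/C)[CH2-:1].CC[C:7]#[C:4]C>>C=C[C@H:2]1[N:9](C)[CH2:1][C:7](CC)=[C:4]1C`. On the left stands the azomethine ylide `C=C/[CH:2]=[N+:9](\[CH2-:1])C`: N9 joins C1, a bare methylene end, to C2, which bears a vinyl group, and N9 also bears a methyl group. The alkyne `C[C:4]#[C:7]CC` has a methyl group on C4 and the ethyl group on C7. C2-C4 forms and C1-C7 forms, so a ring of five atoms closes with N9 in it. The trifluoromethyl member has `C[C:4]#[C:7]C(F)(F)F` as its alkyne, with the same ylide and the methyl group still on C4. The one change stands directly on C7, an atom that gains a bond.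

The forecaster reasoned that the ylide would react fastest with an electron-poor alkyne. In the ethyl member it expected two weak alkyl donors to leave the triple bond electron-rich and a poor match for the ylide. It reasoned that the trifluoromethyl group would pull electron density out of the triple bond and lower its empty orbitals. The forecaster concluded that charge transfer at the transition state should outweigh any cost. The forecaster expected the trifluoromethyl member to have the lower barrier, and it guessed the size of the gap as well.

Here the level is ωB97M-V/def2-TZVP//B3LYP-D3(BJ)/def2-SVP in the gas phase, energies are told in electronic energy and a barrier is measured from the separated molecules, save where something else is named. The blind forecast that the trifluoromethyl member would have the lower barrier holds: the barrier in electronic energy above the separated molecules at ωB97M-V/def2-TZVP//B3LYP-D3(BJ)/def2-SVP in the gas phase for the ethyl member, 3.7 kcal/mol, is higher than that for the trifluoromethyl member, -4.1 kcal/mol. On the size of the gap, the blind forecast of 3.0 kcal/mol for the gap by which the trifluoromethyl member would lie below the other, both barriers taken in electronic energy above the separated molecules at ωB97M-V/def2-TZVP//B3LYP-D3(BJ)/def2-SVP in the gas phase, came out 4.8 kcal/mol too small. As one difference between the two members, the barrier in electronic energy above the separated molecules at ωB97M-V/def2-TZVP//B3LYP-D3(BJ)/def2-SVP in the gas phase of the ethyl member lies 7.8 kcal/mol above that of the trifluoromethyl member.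

Now each transition state, one bond at a time. The changed group stands on C7. The next bond to ask about is C1-C7, the new bond at that atom. In the optimised structures, C1-C7 at the transition state of the trifluoromethyl member, 2.37 Å, is longer than that bond at the transition state of the ethyl member, 2.29 Å. The bond orders are of Wiberg's kind, in the IAO basis, at B3LYP-D3(BJ)/def2-SVP. On how far this bond has come, the share of its change in bond order that C1-C7 has made at the transition state of the ethyl member, 27%, is larger than that at the transition state of the trifluoromethyl member, 20%.

The other new bond is C2-C4, between the vinyl-bearing end of the ylide and the methyl-bearing carbon of the alkyne. Here C2-C4 at the transition state of the trifluoromethyl member, 2.73 Å, is longer than that bond at the transition state of the ethyl member, 2.64 Å, and in bond order the share of its change in bond order that C2-C4 has made at the transition state of the trifluoromethyl member, 13%, and that at the transition state of the ethyl member, 17%, are about the same.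

Each member can also be read on its own. In the ethyl structure, C2-C4 at the transition state of the ethyl member, 2.64 Å, is longer than C1-C7, 2.29 Å. In the trifluoromethyl structure, C1-C7 at the transition state of the trifluoromethyl member, 2.37 Å, is shorter than C2-C4, 2.73 Å. On the position along the path, the transition state is early in both members.

The trifluoromethyl member ends in `C=C[C@H]1C(C)=C(C(F)(F)F)CN1C` and the ethyl member in `C=C[C@@H]1C(C)=C(CC)CN1C`. For these two ends of the path, the reaction energy in electronic energy between the separate, relaxed molecules of the two sides at ωB97M-V/def2-TZVP//B3LYP-D3(BJ)/def2-SVP in the gas phase for the trifluoromethyl member, -86.6 kcal/mol, is lower than that for the ethyl member, -80.3 kcal/mol.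

Does the C1-C7 distance at the transition state go along with the barrier here?

In this pair the lower barrier in electronic energy above the separated molecules at ωB97M-V/def2-TZVP//B3LYP-D3(BJ)/def2-SVP in the gas phase goes with the longer C1-C7 distance at the transition state.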